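`CC[C:8](CC)([CH2:4]C(=O)C(F)(F)F)[Se@:3](C)=[O:5]`

A: Start with what is drawn. C8 carries two ethyl groups and a selenium atom, Se3, and Se3 carries a methyl group and a double-bonded oxygen, O5. Next door, C4 is a methylene carbon with H4 on it, and it also bears a carbonyl group that ends in a trifluoromethyl group.

B: Write the reaction out, then.

A: `CC[C:8](CC)([CH2:4]C(=O)C(F)(F)F)[Se@:3](C)=[O:5]>>CC[C:8](CC)=[CH:4]C(=O)C(F)(F)F.C[Se:3][OH:5]`

B: Which bonds change?

A: O5 picks up H4, so H4-O5 forms and H4-C4 breaks. C8-Se3 breaks as well, Se3-O5 drops to a single bond, and C4-C8 rises to a double bond. Selenium leaves with its methyl group and with O5, which now carries the former H4.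

A: As drawn, from left to right, this step is a selenoxide syn elimination.

B: Where do the structures come from?

A: The saddle point and the minima on both sides were optimised at B3LYP-D3(BJ)/def2-SVP. Every other level we take up is a single point on those geometries.

B: And the shape at the saddle point?

A: It is s-cis: the non-reacting carbonyl group on C4 has its oxygen on the same side of its bond to C4 as the forming double bond C4-C8.

B: Then the questions stand open. How high is the barrier at the geometry's own level, what is the reaction energy there, and how far do those numbers differ from one level to the next?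

A: The level is B3LYP-D3(BJ)/def2-SVP in the gas phase, the energies are given in electronic energy and a barrier is counted from the reactant at its lowest located minimum, unless something else is named. The calculation yields an 8.8 kcal/mol barrier at B3LYP-D3(BJ)/def2-SVP in the gas phase, in electronic energy, above the reactant at its lowest located minimum. The step itself carries a -3.5 kcal/mol reaction energy at B3LYP-D3(BJ)/def2-SVP in the gas phase, in electronic energy, between the separate, relaxed molecules of the two sides.

B: Take B3LYP-D3(BJ)/6-31G(d) next.

A: This single point yields an 11.5 kcal/mol barrier at B3LYP-D3(BJ)/6-31G(d)//B3LYP-D3(BJ)/def2-SVP in the gas phase, in electronic energy, above the reactant at its lowest located minimum. Beside that barrier stands a -1.6 kcal/mol reaction energy at B3LYP-D3(BJ)/6-31G(d)//B3LYP-D3(BJ)/def2-SVP in the gas phase, in electronic energy, between the separate, relaxed molecules of the two sides. From B3LYP-D3(BJ)/def2-SVP to B3LYP-D3(BJ)/6-31G(d)//B3LYP-D3(BJ)/def2-SVP the barrier, counted from the reactant at its lowest located minimum, rises by 2.7 kcal/mol; both barriers are in electronic energy in the gas phase.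

B: And M06-2X/6-31G(d)?

A: The calculation returns a 13.6 kcal/mol barrier at M06-2X/6-31G(d)//B3LYP-D3(BJ)/def2-SVP in the gas phase, in electronic energy, above the reactant at its lowest located minimum. With it goes a -3.6 kcal/mol reaction energy at M06-2X/6-31G(d)//B3LYP-D3(BJ)/def2-SVP in the gas phase, in electronic energy, between the separate, relaxed molecules of the two sides. From B3LYP-D3(BJ)/def2-SVP to M06-2X/6-31G(d)//B3LYP-D3(BJ)/def2-SVP the barrier, counted from the reactant at its lowest located minimum, rises by 4.8 kcal/mol; both barriers are in electronic energy in the gas phase.

B: Now M06-2X/def2-TZVP.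

A: On these structures the step has a 12.2 kcal/mol barrier at M06-2X/def2-TZVP//B3LYP-D3(BJ)/def2-SVP in the gas phase, in electronic energy, above the reactant at its lowest located minimum. Its counterpart is a -5.9 kcal/mol reaction energy at M06-2X/def2-TZVP//B3LYP-D3(BJ)/def2-SVP in the gas phase, in electronic energy, between the separate, relaxed molecules of the two sides. From B3LYP-D3(BJ)/def2-SVP to M06-2X/def2-TZVP//B3LYP-D3(BJ)/def2-SVP the barrier, counted from the reactant at its lowest located minimum, rises by 3.4 kcal/mol; both barriers are in electronic energy in the gas phase.

B: That leaves PBE0-D3(BJ)/def2-SVP.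

A: This single point has an 8.5 kcal/mol barrier at PBE0-D3(BJ)/def2-SVP//B3LYP-D3(BJ)/def2-SVP in the gas phase, in electronic energy, above the reactant at its lowest located minimum. The two sides of the step stand at a 0.1 kcal/mol reaction energy at PBE0-D3(BJ)/def2-SVP//B3LYP-D3(BJ)/def2-SVP in the gas phase, in electronic energy, between the separate, relaxed molecules of the two sides. From B3LYP-D3(BJ)/def2-SVP to PBE0-D3(BJ)/def2-SVP//B3LYP-D3(BJ)/def2-SVP the barrier, counted from the reactant at its lowest located minimum, moves by 0.3 kcal/mol: the two values count as about the same; both barriers are in electronic energy in the gas phase.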